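`C/[CH:4]=[N+:3](/C)[O-:9].FC[C:2]#[CH:6]>>C[C@@H:4]1[N:3](C)[O:9][C:2](CF)=[CH:6]1`

`C=C/[CH:4]=[N+:3](/C)[O-:9].FC[C:2]#[CH:6]>>C=C[C@H:4]1[N:3](C)[O:9][C:2](CF)=[CH:6]1`

One class holds both reactions shown: taken from left to right as drawn, either one is a 1,3-dipolar cycloaddition of a nitrone to an alkyne.

Same in the methyl member and the vinyl member: the alkyne on the left, with its terminal C6 triply bonded to C2 and a fluoromethyl group on C2, and the five labelled atoms C2, C6, C4, N3 and O9 that make up the ring on the right. Each left-hand side holds two molecules, this alkyne and a nitrone. In the nitrone, C4 is double-bonded to a positive N3, and N3 carries a negative O9 and a methyl group. Each right-hand side is one neutral molecule, a five-membered ring running C4, N3, O9, C2, C6 and back to C4. Two bonds form: C4-C6 and O9-C2. C4-N3 drops to a single bond. C6-C2, a triple bond on the left, is a double bond on the right. The formal charges on N3 and O9 are gone. The one changed group is the substituent on C4: a methyl group in the methyl member, a vinyl group in the vinyl member. On the left it sits directly on C4, an atom whose bonds change. On the right it is on that same atom, now a ring carbon bonded to N3 and C6.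

Lower means more negative or less positive, and a lower member is named only where the two differ by more than 1.0 kcal/mol; structures are not part of the comparison: reactants and products are those of B3LYP-D3(BJ)/def2-SVP, and so are the harmonic frequencies; neither the level nor the medium changes: each number is a reaction energy at B3LYP-D3(BJ)/def2-SVP in the gas phase; either member's reaction energy is a difference between the separate, relaxed molecules of the two sides: right-hand side less left-hand side; in the free energies the temperature is 298.15 K and each molecule is an ideal gas at 1 atm; a product that is one molecule has less free motion than the two reactants had, and only the free energy counts that loss of entropy.

The methyl member's reaction energy in electronic energy amounts to -50.8 kcal/mol, the vinyl member's to -44.9 kcal/mol; the difference comes to 5.9 kcal/mol, and the lower value belongs to the methyl member.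

The reaction energies in free energy are -33.4 kcal/mol (the methyl member) and -28.6 kcal/mol (the vinyl member); the two differ by 4.8 kcal/mol, with the methyl member the lower.

On paper, the vinyl member's reaction forwards and the methyl member's backwards add up to an exchange, whose energy is the vinyl member's reaction energy less the methyl member's.

The step from electronic energy to free energy changes the reaction energy of the methyl member by +17.4 kcal/mol and that of the vinyl member by +16.3 kcal/mol; the difference reads +5.9 kcal/mol in electronic energy and +4.8 kcal/mol in free energy and so changes by 1.1 kcal/mol.

From 305 reactions of this class 299 pairs were formed and counted: this change of the kind of energy shifts a reaction energy by 16.8 kcal/mol and the difference within a pair by 0.5 kcal/mol, median sizes; in eight pairs out of ten the difference changes by at most 1.1 kcal/mol; 191 pairs can be ranked in electronic energy, and in free energy the ranking is unchanged in 175, reversed in none and lost, as too close, in 16; that count includes this pair.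

In the case of one more pair from this class, carry the difference in electronic energy over unchanged; eight times out of ten the difference in free energy lies within 1.1 kcal/mol of that; in 175 of the 191 ranked pairs the lower member stays the same; for a single reaction energy the median shift is 16.8 kcal/mol, two times the difference's 0.5 kcal/mol or more; the 1.1 kcal/mol reflects how the differences scatter, not how accurate the harmonic treatment is.

Held against that rule, this pair's difference changes by 1.1 kcal/mol, within the rule's 1.1 kcal/mol; the ranking is the same both times: the methyl member lies lower in electronic energy and in free energy.

How often such an estimate holds was counted on some computed cases of the class; for further cases it may hold less often.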